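What is the barrier of this step, and how much does it depend on the calculation behind it?

Look at what sits on and next to the reacting atoms in `CC(C)O/[C:6]([CH:7]=[CH2:1])=[CH:9]/[CH:5]=[C:3]=O>>CC(C)O[C:6]1=[CH:7][CH2:1][C:3](=O)[CH:5]=[CH:9]1`: an isopropoxy group on C6, one hydrogen each on C5, C7 and C9, two hydrogens on C1, and an oxygen on C3. The step drawn here, read from left to right, is a six-electron ring closure of a dienylketene to a cyclohexa-2,4-dienone.

The reactant is an open chain of six carbon atoms with a double bond at each link but two. C1 is a methylene end, doubly bonded to C7. A single bond joins C7 to C6, and C6 is doubly bonded to C9. A single bond joins C9 to C5. C5 is doubly bonded to C3, and C3 is doubly bonded to its oxygen and bears no hydrogen: this is the ketene unit at the far end of the chain from C1. The isopropoxy group is attached to C6 through its oxygen, and that bond is the same on both sides of the arrow.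

One bond forms: C3-C1 joins the two ends of the chain, so a ring closes. No bond breaks, and no hydrogen changes its atom. C5-C9 rises to a double bond, and C6-C7 rises to a double bond. C3-C5 drops to a single bond, C9-C6 drops to a single bond, and C7-C1 drops to a single bond. What is new in the product is a six-membered ring of carbon atoms, in which C3 is a ketone carbon bonded to C1 and C5, and C1 is a ring methylene.

Counted from the reactant at its lowest located minimum: electronic energies, gas phase, geometries from B3LYP-D3(BJ)/def2-SVP throughout. At B3LYP-D3(BJ)/def2-SVP this step's barrier is 13.1 kcal/mol, at B3LYP-D3(BJ)/def2-TZVP 14.3 kcal/mol: a move by +1.2 kcal/mol. The 63 steps of its class computed alike show +1.3 kcal/mol in the median for that change, eight of ten between +0.9 kcal/mol and +1.7 kcal/mol: this step lies inside that span. The barrier at B3LYP-D3(BJ)/def2-SVP with the class's median added came within 0.4 kcal/mol of the barrier at B3LYP-D3(BJ)/def2-TZVP in eight of ten or more of these steps: allow for as much on a next step of the class. Held against this step: the sum, 14.4 kcal/mol, lies 0.1 kcal/mol from the barrier at B3LYP-D3(BJ)/def2-TZVP, 14.3 kcal/mol: inside the allowance.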